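One group sits on the reacting atoms of `FC(F)(F)[C@H:1]1[CH2:4][C@H:6]2[CH:8]=[CH:2][C@@H:10]1[CH:9]=[CH:11]2>>FC(F)(F)[CH:1]=[CH2:4].[cH:6]1[cH:8][cH:2][cH:10][cH:9][cH:11]1`: the trifluoromethyl group on C1, a carbon that also carries one hydrogen, while its neighbour C4 is a methylene carbon with two hydrogens.

The step drawn here, read from left to right, is a retro-Diels-Alder loss of an alkene from a bicyclooctadiene to an arene.

What is the reactant built of? Two bridgehead carbons, C6 and C10, each with one hydrogen, are linked by three bridges of two carbons. One bridge is the saturated pair C1 and C4. The other two are the alkene pairs C8 and C2, and C9 and C11, and each of these four carbons bears one hydrogen. C6 binds C4, C8 and C11; C10 binds C1, C2 and C9. Three six-membered rings are drawn, one for each pair of bridges.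

Which bonds are lost? C6-C4 breaks and C10-C1 breaks, so the saturated bridge leaves with both its carbons. C10 parts from the carbon with the trifluoromethyl group, and C6 parts from the methylene carbon. Between atoms that were apart in the reactant, no bond forms; every other change is one of bond order.

What is new in the products? C1-C4 rises to a double bond, in an alkene that keeps the trifluoromethyl group and one hydrogen on C1 and two hydrogens on C4. The other six carbons make up the benzene ring: C6-C8, C6-C11, C2-C10 and C10-C9 gain double-bond character, and C8-C2 and C9-C11, drawn double in the reactant, become ring bonds of that benzene.

Geometries from B3LYP-D3(BJ)/def2-SVP; on them electronic energies in the gas phase, barriers from the reactant at its lowest located minimum.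

-0.8 kcal/mol: by so much this step's barrier moves from B3LYP/def2-SVP, 29.2 kcal/mol, to B3LYP-D3(BJ)/def2-SVP, 28.4 kcal/mol.

Eight of ten of the 112 steps of its class computed alike show a move between -1.5 kcal/mol and -0.8 kcal/mol, with a median of -1.1 kcal/mol: this step lies at the upper edge of that span.

For a next step of this class computed alike: add the class's median to the barrier at B3LYP/def2-SVP and allow for 0.4 kcal/mol: in eight of ten or more of these steps the sum lay that near the barrier at B3LYP-D3(BJ)/def2-SVP.

For this step too the sum came within the allowance: 28.1 kcal/mol, 0.3 kcal/mol from its barrier at B3LYP-D3(BJ)/def2-SVP; without the median added the miss is 0.8 kcal/mol; this step is one of the 112 steps counted.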